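Look at the step as drawn: `CC[CH:7]=[N+:3]=[N-:8].COC[C:5]#[C:9]C>>CC[C@H:7]1[N:3]=[N:8][C:9](C)=[C:5]1COC`. What sits on the reacting atoms? C7 carries an ethyl group and a hydrogen, and N3 stands between C7 and N8. On the other partner, C5 carries the methoxymethyl group and C9 carries a methyl group.

The step drawn here, read from left to right, is a 1,3-dipolar cycloaddition of a diazo compound to an alkyne.

Which bonds must change? C7-C5 forms and N8-C9 forms, and the product is a ring of five atoms. C7-N3 drops to a single bond. C5-C9 is drawn triple on the left and double on the right.

You have no number yet, so what would one expect from the structures? The forecaster reasoned that neither group on the alkyne would withdraw electrons. It reasoned that the alkyne would be a poor electron acceptor. It thought that the dipole would have to bend substantially to reach the transition state. The forecaster concluded that the climb would be demanding.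

And what should the step release? The forecaster reasoned that two pi bonds would be exchanged for two sigma bonds. It expected a strongly exothermic step. It thought that the five-membered product would give back part of that release.

Now to the calculation. Unless the sentence names something else, read every energy as electronic energy at ωB97M-V/def2-TZVP on geometries from B3LYP-D3(BJ)/def2-SVP in the gas phase and every barrier as measured from the separated molecules.

How high is the saddle point? The calculation gives a barrier of 14.3 kcal/mol in electronic energy above the separated molecules at ωB97M-V/def2-TZVP//B3LYP-D3(BJ)/def2-SVP in the gas phase. The blind forecast of 18.0 kcal/mol for the barrier in electronic energy above the separated molecules at ωB97M-V/def2-TZVP//B3LYP-D3(BJ)/def2-SVP in the gas phase lies 3.7 kcal/mol over the calculated value.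

Where else can the count begin? The two partners can also sit together as a complex, and you can start the count there. That starting point gives a barrier of 18.2 kcal/mol in electronic energy above the complex of the two partners at ωB97M-V/def2-TZVP//B3LYP-D3(BJ)/def2-SVP in the gas phase. Counted from the complex of the two partners the barrier in electronic energy at B3LYP-D3(BJ)/def2-SVP in the gas phase is 5.3 kcal/mol higher than counted from the separated molecules. One caution: in a basis of this size each partner borrows the other's basis functions once the two are close, which lowers the complex and the transition state by a few kcal/mol against the separated molecules (basis-set superposition).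

Now keep the structures and change the level: what comes out? One set of structures, the saddle point and the minima on both sides as optimised at B3LYP-D3(BJ)/def2-SVP, gives a barrier in electronic energy above the separated molecules in the gas phase of 11.0 kcal/mol at B3LYP-D3(BJ)/def2-SVP, 13.5 kcal/mol at B3LYP-D3(BJ)/def2-TZVP, 12.5 kcal/mol at PBE0-D3(BJ)/def2-TZVP and 14.3 kcal/mol at ωB97M-V/def2-TZVP. Take the shifts in turn. Set against B3LYP-D3(BJ)/def2-SVP, B3LYP-D3(BJ)/def2-TZVP//B3LYP-D3(BJ)/def2-SVP raises the barrier, counted from the separated molecules, by 2.5 kcal/mol; both barriers are in electronic energy in the gas phase. Then, set against B3LYP-D3(BJ)/def2-SVP, PBE0-D3(BJ)/def2-TZVP//B3LYP-D3(BJ)/def2-SVP raises the barrier, counted from the separated molecules, by 1.5 kcal/mol; both barriers are in electronic energy in the gas phase.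

Where does the step lead? The path shows a -55.3 kcal/mol reaction energy in electronic energy between the minima at the two ends of the path at ωB97M-V/def2-TZVP//B3LYP-D3(BJ)/def2-SVP in the gas phase. The path also shows a -51.6 kcal/mol reaction energy in electronic energy between the minima at the two ends of the path at B3LYP-D3(BJ)/def2-SVP in the gas phase. The two sides show a -60.1 kcal/mol reaction energy in electronic energy between the separate, relaxed molecules of the two sides at ωB97M-V/def2-TZVP//B3LYP-D3(BJ)/def2-SVP in the gas phase. The blind forecast of -40.0 kcal/mol for the reaction energy in electronic energy between the separate, relaxed molecules of the two sides at ωB97M-V/def2-TZVP//B3LYP-D3(BJ)/def2-SVP in the gas phase lies 20.1 kcal/mol over the calculated value.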